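The bonds to be made and broken are those that separate the two sides of `N[CH:4]=[O:5].C[CH:1]1N[C:6]1(C)[OH:7]>>C[CH:1](N[C:6](C)=[O:7])[CH:4](N)[OH:5]`: C4-C1 and O5-H7 form, C1-C6 and O7-H7 break. The bonds that change in this step: a carbon-carbon bond forms, a hydrogen-oxygen bond forms, a carbon-carbon bond breaks, a hydrogen-oxygen bond breaks, a carbon-oxygen single bond becomes a double bond and a carbon-oxygen double bond becomes a single bond; the members of its class, steps that start from two molecules, drawn from a public data set and recomputed here, share this pattern. In the steps of one class the same bonds change and the same ones share an atom; the members have at most 10 non-hydrogen atoms.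

One molecule is formamide, whose carbon C4 carries a hydrogen and an amino group and is double-bonded to O5. The other is an aziridine, a three-membered ring of C1, C6 and one nitrogen that carries a hydrogen. C1 carries a methyl group and a hydrogen, and C6 carries a methyl group and the hydroxyl group O7-H7. C1-C6 is the ring bond that breaks, and the ring opens. The new bond C4-C1 joins the formamide carbon to C1, which now bears C4 in place of C6. H7 passes from O7 to O5, C6-O7 rises to a double bond and C4-O5 drops to a single bond. At the saddle point, the reacting atoms C4, C1, C6, O7, H7 and O5 form a ring of six atoms. The product is an open chain in which C6 is an amide carbonyl carbon and C4 bears an amino group and a hydroxyl group on one carbon.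

Both barriers are electronic energies in the gas phase, counted from the separated molecules, on geometries from B3LYP-D3(BJ)/def2-SVP. From B3LYP-D3(BJ)/def2-SVP to ωB97M-V/def2-TZVP this step's barrier goes from 32.4 kcal/mol to 41.1 kcal/mol: by +8.7 kcal/mol. Over 119 steps of the class, computed alike, that change has a median of +9.9 kcal/mol; its middle eight tenths run from +7.4 kcal/mol to +12.7 kcal/mol: this step lies inside that span. For a next step of this class computed alike, add the class's median to its barrier at B3LYP-D3(BJ)/def2-SVP and allow 2.8 kcal/mol either way for the barrier at ωB97M-V/def2-TZVP: in the class itself that held for eight of ten or more of the steps. Taken as it is, this step's barrier at B3LYP-D3(BJ)/def2-SVP misses the one at ωB97M-V/def2-TZVP by 8.7 kcal/mol; adding the median gives 42.3 kcal/mol and leaves 1.2 kcal/mol: within the allowance. The 119 steps counted include this step.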